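`COc1cc[c:9](-[c:2]2[n:7][o:8][c:1](=O)[o:3]2)cc1>>COc1cc[c:9]([N:7]=[C:2]=[O:3])cc1.O=[C:1]=[O:8]`

`O=[c:1]1[o:8][n:7][c:2](-[c:9]2cc(F)cc(F)c2)[o:3]1>>O=[C:1]=[O:8].Fc1cc(F)c[c:9]([N:7]=[C:2]=[O:3])c1`

Each of the two reactions drawn here, read from left to right, is a loss of carbon dioxide from a dioxazolone to an isocyanate (the Lossen type).

One change separates the two structures: the 4-methoxyphenyl member has a 4-methoxyphenyl group on C2, and the 3,5-difluorophenyl member has a 3,5-difluorophenyl group there. Everything else is the same dioxazolone. Each reactant is a five-membered ring of three heteroatoms and two carbons, with an exocyclic carbonyl oxygen on one of the carbons. Going round the ring by label: C2, N7, O8, C1, O3, back to C2. C1 is the carbonyl carbon, and C2 holds the aryl group through C9. Same changes in both members: C9-N7 forms, C9-C2 breaks, N7-O8 breaks and C1-O3 breaks. C2-O3 rises to a double bond, and so does O8-C1. The changed group sits on C2, an atom that loses a bond, and it is attached through C9, which swaps C2 for N7. The substituents stand further off on the aryl ring: the methoxy group para to C9 in the 4-methoxyphenyl member, the two fluorines meta to C9 in the 3,5-difluorophenyl member. Each member gives carbon dioxide, built from C1, O8 and the carbonyl oxygen, and an aryl isocyanate, with N7, C2 and O3 in a chain and the aryl ring on N7.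

Both kinds of energy are asked on one set of geometries, optimised at B3LYP-D3(BJ)/def2-SVP, with the harmonic frequencies from there; no lower barrier is named where the two lie within 1.0 kcal/mol; the level and the medium stay the same throughout: B3LYP-D3(BJ)/def2-SVP, in the gas phase; the two barriers have one kind of zero: the reactant at its lowest located minimum; to get the zero-point-corrected energy, the harmonic vibrations' zero-point energy is added to the electronic energy.

In electronic energy, the 4-methoxyphenyl member has a barrier of 41.5 kcal/mol and the 3,5-difluorophenyl member one of 42.7 kcal/mol; the gap is 1.2 kcal/mol, and the lower barrier is the 4-methoxyphenyl member's.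

The barriers in the zero-point-corrected energy are 38.3 kcal/mol for the 4-methoxyphenyl member and 39.4 kcal/mol for the 3,5-difluorophenyl member: the two lie 1.1 kcal/mol apart, and the 4-methoxyphenyl member has the lower barrier.

The change from electronic energy to the zero-point-corrected energy moves the 4-methoxyphenyl member's barrier by -3.2 kcal/mol and the 3,5-difluorophenyl member's by -3.3 kcal/mol: the gap (the 3,5-difluorophenyl member's barrier less the 4-methoxyphenyl member's) goes from +1.2 kcal/mol to +1.1 kcal/mol and so moves by 0.1 kcal/mol.

With 269 pairs of 190 reactions of this class counted, the same change of the kind of energy moves a barrier by 3.2 kcal/mol in the median and a pair's gap by 0.1 kcal/mol, sizes without sign; eight of ten gaps move by 0.1 kcal/mol or less; 63 of the pairs have a gap that is called in electronic energy: in the zero-point-corrected energy the order is kept in 55 of these, turned round in none and too close to call in 8; the count holds this pair too.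

With a further pair of the class in view, the gap in the zero-point-corrected energy is usually found within 0.1 kcal/mol of the gap in electronic energy; a barrier by itself moves by 3.2 kcal/mol in the median, at least twice as far as a gap (0.1 kcal/mol); the 0.1 kcal/mol comes from the spread of the gaps' moves and holds nothing of the error of the harmonic treatment.

Worked on this pair: a move of 0.1 kcal/mol, within the 0.1 kcal/mol that eight of ten keep; the pair's order holds: the 4-methoxyphenyl member has the lower barrier in electronic energy and in the zero-point-corrected energy.

How often such an estimate holds was counted on some computed cases of the class; for further cases it may hold less often.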